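In `c1c(-c2[c:2]c(ccc2F)OC[CH:7]=[CH2:4])ccc(c1)N1C(O[C@H](C1)CO)=O>>c1cc(N2C[C@H](CO)OC2=O)ccc1-c1c(ccc2[c:2]1[C@@H:7]([CH2:4])CO2)F`, C2 is a ring carbon of the fluorinated benzene ring and carries no hydrogen. One of its neighbours bears the allyloxy group, and the other bears the second aryl ring with the oxazolidinone. C7 is the inner alkene carbon of the allyl group, and C4 is its terminal methylene.

Which bonds change? C7-C2 forms, and C4-C7 turns into a single bond. Read left to right, the step is a five-membered ring closure by an aryl radical onto an allyl group.

What could the structures alone suggest? The forecaster reasoned that an aryl radical is very reactive. It argued that the strong new bond should release a great deal of energy. The forecaster argued that so large a release should go with a small barrier. It reasoned that the tether should place the alkene close to the radical centre. The main cost was expected to be the twist of the allyl chain that brings C7 over the radical orbital. The forecaster thought that the forming bond should remain long at the transition state. It thought that the ring constraint should shorten that bond a little.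

How long are the two bonds at the saddle point? The optimised saddle point shows a C7-C2 length of 2.31 Å in the transition structure and a C4-C7 distance of 1.34 Å in the transition structure. The forecast of 2.27 Å for C7-C2 lay 0.04 Å too short. The two minima have C4-C7 of length 1.32 Å at the reactant end of the path and a C4-C7 distance of 1.48 Å at the end of the path. The new bond in the product shows C7-C2 at 1.53 Å at the end of the path.

How high does the barrier lie? Barriers start from the starting minimum, in gas-phase electronic energy. The neural network potential OrbMol v2 supplied energies and geometries. The reactant faces a barrier that comes to 1.8 kcal/mol. The blind forecast of 5.0 kcal/mol for the barrier was 3.2 kcal/mol too high. The path was traced from a single initial conformer.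

Where does the step finish? The closure of the ring comes with a reaction energy of -33.4 kcal/mol from one end of the path to the other. The potential was trained to match ωB97M-V in def2-TZVPD.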